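Student: What does this open chain turn into when its two ends join, and which bonds change?

Tutor: Start with the groups at the ends of the chain in `O=C/[C:7]([CH:6]=[CH2:4])=[CH:9]/[CH:3]=[C:2]=O>>O=C[C:7]1=[CH:6][CH2:4][C:2](=O)[CH:3]=[CH:9]1`. At one end stands C4, a methylene carbon doubly bonded to C6; at the other stands C2, the ketene carbon, doubly bonded to oxygen and to C3. A formyl group sits on C7, the neighbour of C6. As drawn, from left to right, this step is a six-electron ring closure of a dienylketene to a cyclohexa-2,4-dienone. On the reactant side stands the open dienylketene, its carbons running C4, C6, C7, C9, C3, C2. On the product side stands a six-membered carbon ring that holds a ketone and carries the formyl group. C2-C4 is the new bond, and no bond breaks. C2 is now the ketone carbon, and C4 is a ring methylene carbon with two hydrogens. C2-C3 drops to a single bond, C9-C7 drops to a single bond and C6-C4 drops to a single bond. C3-C9 rises to a double bond and C7-C6 rises to a double bond.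

The two levels differ in how the energy is computed, not in the structures: the geometries are those of B3LYP-D3(BJ)/def2-SVP; each reaction energy is taken between the minima at the two ends of the path; the comparison is of electronic energies in the gas phase. At B3LYP-D3(BJ)/def2-SVP this step's reaction energy is -28.2 kcal/mol; at B3LYP-D3(BJ)/def2-TZVP it is -26.2 kcal/mol: a shift of +2.0 kcal/mol. Over 67 counted steps of this class, the same change of level shifts the reaction energy by +2.7 kcal/mol in the median, by +2.2 kcal/mol to +3.1 kcal/mol in eight of ten; this step, one of those counted, lies under that span. For a further step in this class, the class's rule gives that step's reaction energy at B3LYP-D3(BJ)/def2-TZVP as the one at B3LYP-D3(BJ)/def2-SVP plus 2.7 kcal/mol, give or take 0.5 kcal/mol (how far that span reaches from its median); the margin tells how well the one level can stand in for the other in this class, not how accurate either is. On this step: -28.2 kcal/mol plus 2.7 kcal/mol gives -25.5 kcal/mol, against -26.2 kcal/mol at B3LYP-D3(BJ)/def2-TZVP, 0.7 kcal/mol away, outside the margin.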